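Which bonds have to be made and broken in `[CH3:8][OH:4].CC(C)[N:2]=[C:9](C)C>>[CH2:8]=[O:4].CC(C)[NH:2][CH:9](C)C`, and how high is the barrier of this step?

As drawn, from left to right, this step is an uncatalysed transfer of two hydrogens from an alcohol to an imine.

Two bonds have to be made, H8-C9 and H4-N2, and two have to be broken, H8-C8 and O4-H4. Alongside these four, C8-O4 rises to a double bond and C9-N2 drops to a single bond. The alcohol is methanol, `[CH3:8][OH:4]`: C8 carries O4, H8 and two further hydrogens that no bond change touches, and O4 carries C8 and H4. The two hydrogens that travel therefore sit on neighbouring atoms of the alcohol, H8 on carbon and H4 on oxygen. The imine is `CC(C)[N:2]=[C:9](C)C`, with C9 and N2 joined by a double bond. C9 carries two methyl groups and no hydrogen. N2 carries an isopropyl group and no hydrogen, and that group takes no part in the bond changes. The two atoms that receive the hydrogens are also neighbours. H8 passes from carbon to carbon, from C8 to C9, and H4 passes from oxygen to nitrogen, from O4 to N2. No atom carries a formal charge on either side as drawn. The products are formaldehyde, `[CH2:8]=[O:4]`, and diisopropylamine, `CC(C)[NH:2][CH:9](C)C`. In formaldehyde, O4 bears no hydrogen and C8 keeps two. In the amine, C9 now bears the former H8 beside its two methyl groups, and N2 bears the former H4 and two isopropyl groups.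

Electronic energies in the gas phase, barriers from the separated molecules; both levels on geometries from B3LYP-D3(BJ)/def2-SVP.

From M06-2X/def2-TZVP to ωB97M-V/def2-TZVP this step's barrier goes from 28.5 kcal/mol to 28.6 kcal/mol: by +0.1 kcal/mol.

Eight of ten of the 62 steps of its class computed alike show a move between -0.7 kcal/mol and +0.1 kcal/mol, with a median of -0.2 kcal/mol: this step lies at the upper edge of that span.

Between M06-2X/def2-TZVP and ωB97M-V/def2-TZVP the class's median move is small, -0.2 kcal/mol: on a next step of this class computed alike it is the allowance that counts: 0.5 kcal/mol around the barrier at M06-2X/def2-TZVP with the median added, as in eight of ten or more of these steps.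

This step's own sum, 28.3 kcal/mol, misses its barrier at ωB97M-V/def2-TZVP by 0.3 kcal/mol: within the allowance; with nothing added the two barriers lie 0.1 kcal/mol apart; this step is one of the 62 steps counted.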